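The methyl member: `C[N:7]=[N+:4]=[N-:5].NC(=O)[CH:6]=[CH2:8]>>C[N:7]1[N:4]=[N:5][C@H:6](C(N)=O)[CH2:8]1`. The 3-nitrophenyl member: `O=[N+]([O-])c1cccc([N:7]=[N+:4]=[N-:5])c1.NC(=O)[CH:6]=[CH2:8]>>NC(=O)[C@@H:6]1[N:5]=[N:4][N:7](c2cccc([N+](=O)[O-])c2)[CH2:8]1`. As drawn, from left to right, either reaction is a 1,3-dipolar cycloaddition of an azide to an alkene.

Same in both: the alkene partner, acrylamide, `[CH2:8]=[CH:6]C(N)=O`, and the azide chain of three nitrogens. Acrylamide has the double bond C8-C6, with a methylene end at C8 and a primary amide group on C6. In the azide chain, N7 is joined to N4 and N4 to N5, drawn with a formal plus charge on N4 and a formal minus charge on N5. Two bonds form in each reaction, N7-C8 and N5-C6, so the two ends of the chain close onto the two alkene carbons: N7 onto the methylene end C8, N5 onto the amide-bearing C6. N7-N4 drops to a single bond, and so does C8-C6. No bond is drawn as breaking.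

The one change is the group on N7. In the methyl member it's a methyl group. In the 3-nitrophenyl member it's a benzene ring bonded to N7 through one ring carbon, with a nitro group meta to that carbon. Either way the group sits directly on N7, an atom of a new bond; the nitro group itself is out on the ring, on no reacting atom.

Products: a five-membered ring, a triazoline, running N7, N4, N5, C6, C8, with a double bond between N4 and N5 and no formal charges on the ring. The amide group stays on C6, and N7 keeps its methyl or 3-nitrophenyl group.

Every barrier below is an electronic energy in the gas phase; both members' barriers are counted from the separated molecules; the energies at both levels rest on the geometries optimised at B3LYP-D3(BJ)/def2-SVP; which barrier is the lower is said only for gaps over 1.0 kcal/mol. The methyl member comes to a barrier of 16.0 kcal/mol at M06-2X/def2-TZVP, the 3-nitrophenyl member to one of 18.5 kcal/mol; between the two lies a gap of 2.5 kcal/mol, the methyl member being the lower. The methyl member's barrier stands at 14.2 kcal/mol and the 3-nitrophenyl member's at 16.2 kcal/mol at ωB97M-V/def2-TZVP; the gap is 2.0 kcal/mol, and the lower barrier is the methyl member's. Between M06-2X/def2-TZVP and ωB97M-V/def2-TZVP the two barriers move by -1.8 kcal/mol (the methyl member) and -2.3 kcal/mol (the 3-nitrophenyl member); the gap, the 3-nitrophenyl member's barrier less the methyl member's, goes from +2.5 kcal/mol to +2.0 kcal/mol: a move of 0.5 kcal/mol. Among 490 counted pairs that 505 reactions of the class form, a barrier's move has a median size of 2.3 kcal/mol, a gap's move one of 0.2 kcal/mol, and eight of ten gaps move by no more than 0.4 kcal/mol; counted over the 271 pairs whose gap is called at M06-2X/def2-TZVP: the same order at ωB97M-V/def2-TZVP in 256, the other order in none, too close to call in 15; the count holds this pair too. If a further pair of this class is in question, the gap at M06-2X/def2-TZVP carries over to ωB97M-V/def2-TZVP as it is, within 0.4 kcal/mol in eight cases of ten; the barriers themselves move at least twice as far: 2.3 kcal/mol in the median against 0.2 kcal/mol; the 0.4 kcal/mol comes from the spread of the gaps' moves and holds nothing of the error of either level. With 0.5 kcal/mol, the move of this pair's gap lies beyond the 0.4 kcal/mol that eight of ten keep; the order of the two holds, with the methyl member the lower at M06-2X/def2-TZVP as at ωB97M-V/def2-TZVP.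

How often such an estimate holds was counted on some computed cases of the class; for further cases it may hold less often.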